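Look at the groups around the reacting atoms in the reaction in front of you: `O=[S:6]1(=O)[CH2:4][CH:8]=[CH:2][C:3](Oc2ccccc2)=[CH:1][CH2:10]1>>O=[S:6]=O.c1ccc(O/[C:3](=[CH:2]/[CH:8]=[CH2:4])[CH:1]=[CH2:10])cc1`. The step drawn here, read from left to right, is a cheletropic loss of sulfur dioxide from a 2,7-dihydrothiepine 1,1-dioxide to a hexa-1,3,5-triene whose middle double bond is cis along the chain. What do you find on sulfur? S6 carries two oxygens, each drawn with a double bond, and it is bonded to two ring carbons, C4 and C10. Both of these carbons are methylene groups. And what stands next to them? C4 is joined to C8, which is doubly bonded to C2. C10 is joined to C1, which is doubly bonded to C3. A single bond, C2-C3, links the two double bonds. C3 is the one ring carbon with a substituent, a phenoxy group attached through its oxygen, while C8, C2 and C1 each carry one hydrogen. How large is the ring? Count S6 and six carbons, and you have seven atoms. Now, which bonds change? Two bonds break, C4-S6 and C10-S6, and S6 departs with its two oxygens as `O=S=O`. The other product, `[CH2:4]=[CH:8]/[CH:2]=[C:3](\[CH:1]=[CH2:10])Oc1ccccc1`, is an open chain of six carbons. In that chain, C4-C8, C2-C3 and C1-C10 each rise to a double bond, and C8-C2 and C3-C1 each drop to a single bond. What do C4 and C10 bear now? Each is a methylene end of the chain, with two hydrogens and a double bond to its carbon neighbour. Barriers from the reactant at its lowest located minimum, in electronic energy, in the gas phase, on geometries optimised at B3LYP-D3(BJ)/def2-SVP. At B3LYP/def2-SVP this step's barrier is 17.2 kcal/mol, at B3LYP-D3(BJ)/def2-SVP 19.2 kcal/mol: a move by +2.0 kcal/mol. Its class, 109 steps computed alike, has a median of +1.6 kcal/mol for that change, with eight of ten from +0.8 kcal/mol to +1.8 kcal/mol: this step lies over the upper end of that span. What to allow for on a next step of this class computed alike: 0.8 kcal/mol around the barrier at B3LYP/def2-SVP with the class's median added, as in eight of ten or more of these steps. If nothing is added, this step's barrier at B3LYP/def2-SVP is 2.0 kcal/mol off the one at B3LYP-D3(BJ)/def2-SVP; the sum with the median, 18.8 kcal/mol, is 0.4 kcal/mol off, within the allowance; the allowance is the longer of the span's two sides from the median, so a step beyond the end nearer the median can still lie within the allowance. This step is one of the 109 steps counted. With the geometries unchanged, a better level, ωB97M-V/def2-TZVP, gives this step a barrier of 36.2 kcal/mol.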